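`[Rh+2:5]<-1<-2<-3<-4(<-[cH]5[cH]4[cH]1[cH]2[cH-]35)([O:2]C(=[O:3])C)<-[n:4]1c([nH]c(c2c1nccc2)=O)-c1c(-c2ccccc2)n[nH][cH:6]1`

We begin at the metal, with the groups next to Rh5, and we put the whole step on the board: `[Rh+2:5]<-1<-2<-3<-4(<-[cH]5[cH]4[cH]1[cH]2[cH-]35)([O:2]C(=[O:3])C)<-[n:4]1c([nH]c(c2c1nccc2)=O)-c1c(-c2ccccc2)n[nH][cH:6]1>>[Rh+2:5]<-1<-2<-3<-4<-5([c:6]6[nH]nc(c6-c6[n:4]5c5ncccc5c(=O)[nH]6)-c5ccccc5)(<-[O:2]=C(C)[OH:3])<-[cH-]5[cH]1[cH]2[cH]4[cH]53`

An arrow marks a ligand atom that lends electrons to the metal, and arrows from neighbouring carbons stand together for one side-on hold. At the start Rh5 holds cyclopentadienyl and acetate. N4 of a fused ring system also sits on Rh5, a pyrazole ring hangs on the carbon beside N4, and that pyrazole carries C6-H6 next to its nitrogen bearing hydrogen. O3 of the acetate hangs free of the metal. As drawn, Rh5-C6 and H6-O3 form, and C6-H6 breaks. As drawn, the step is a metalation of an aromatic carbon by rhodium, with the proton passed to a bound carboxylate. The system is a singly charged cation, taken without a counterion. The energies and structures rest on a neural network potential, OrbMol v2. Opening the carboxylate chelate comes before this step and is not in the barrier.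

The forecaster had the kind of step, the drawing and a short note on the start, and no number. It took the cationic rhodium centre with its plain cyclopentadienyl ring for a fairly strong electrophile, less electron-rich and less crowded than one with a permethylated ring, and it saw N4 anchoring the substrate and placing C6 for a chelate with little strain. It mistakenly thought the acetate leaned towards a hold through both oxygens at the start, where in fact only O2 is bound, and so it reasoned that much of the barrier was the cost of O3 releasing rhodium and swinging towards H6. Against that supposed cost it set an acidic C6-H6 beside the pyrazole nitrogen bearing hydrogen, polarised further by the cationic metal, with the basic O3 taking H6 through a cyclic arrangement, and it settled on a moderate barrier. It pictured a concerted, fairly central saddle point, with Rh5-C6 already almost formed, C6-H6 substantially stretched and H6 not yet fully on O3. For the end it weighed a strong rhodium-aryl bond and an oxygen-hydrogen bond against the lost carbon-hydrogen bond and the chelating acetate it had wrongly assumed, with acetic acid held through its weaker carbonyl oxygen O2, and it judged that these nearly cancelled, leaving the step slightly uphill.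

Now we write the computed values beside those thoughts. OrbMol v2 was fitted to ωB97M-V/def2-TZVPD, and a small network taught at this level on similar steps corrected its electronic energies. Zero-point energy is left out of the electronic energies, and a hydrogen moves in this step. The zero is the starting minimum, with gas-phase electronic energy. We read off a barrier of 7.7 kcal/mol. A single initial conformer stands behind the barrier. The guess for the barrier, 17.0 kcal/mol, lay 9.3 kcal/mol too high. The second minimum sits 14.3 kcal/mol below the first, which leaves a barrier of 22.0 kcal/mol for the way back. On the end minus the start the forecaster offered 2.0 kcal/mol, which is 16.3 kcal/mol too high.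

How far along is the saddle point? We take the metal side first. At the transition state Rh5-C6 stands at 2.25 Å; it is 2.76 Å at the start and 2.01 Å at the end. Rh5-N4 comes to 2.10 Å in the transition structure, against 2.09 Å at the start and 2.12 Å at the end. Rh5-O2 is 2.03 Å at the start, 2.06 Å in the transition structure and 2.15 Å at the end. At the saddle point the angle N4-Rh5-C6 is 78°, at the end 77°, and at the transition state the angle O2-Rh5-C6 comes to 96°. On Rh5-C6 at the saddle the forecaster gave 2.19 Å, which is 0.06 Å too short.

Then we follow H6 on its way from C6 to O3. At the start C6-H6 is 1.07 Å, at the saddle point 1.27 Å. At the saddle point H6-O3 is 1.39 Å, at the end 0.98 Å, and the angle C6-H6-O3 measures 167° at the transition state. The forecast of 1.36 Å for C6-H6 at the transition state was 0.09 Å too long.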